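`[CH:3]#[N+:7][S-:2].CO[C:4]1=[CH:9]CCC1=O`

We begin with what sits on the reacting atoms. C4 carries a methoxy group and stands next to the ring ketone, while C9 carries one hydrogen and a ring methylene. On the other partner, C3 carries one hydrogen and is joined to N7, which bears the positive charge, and S2 on N7 bears the negative charge. Let's write the whole step on the board: `[CH:3]#[N+:7][S-:2].CO[C:4]1=[CH:9]CCC1=O>>CO[C@:4]12C(=O)CC[C@H:9]1[CH:3]=[N:7][S:2]2`. Two bonds form, C3-C9 and S2-C4. C9-C4 drops to a single bond, and C3-N7 is drawn triple on the left and double on the right. The product has two fused five-membered rings.

As drawn, from left to right, this step is a 1,3-dipolar cycloaddition of a nitrile sulfide to an alkene.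

The forecaster reasoned that a nitrile sulfide is a high-energy, unstable dipole, so the barrier should be low. It expected a very large release of energy, since two sigma bonds should replace a pi bond of the alkene and a pi bond of the charge-separated dipole.

Now we need a convention for the energies. Energies are given in electronic energy at ωB97M-V/def2-TZVP//B3LYP-D3(BJ)/def2-SVP in the gas phase, unless something else is named, and a barrier is counted from the separated molecules. How high is the saddle point? The calculation gives a 7.7 kcal/mol barrier in electronic energy above the separated molecules at ωB97M-V/def2-TZVP//B3LYP-D3(BJ)/def2-SVP in the gas phase. On that height, the blind forecast of 12.0 kcal/mol for the barrier in electronic energy above the separated molecules at ωB97M-V/def2-TZVP//B3LYP-D3(BJ)/def2-SVP in the gas phase was 4.3 kcal/mol too high.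

Let's walk through the kinds of energy. Zero-point energy brings us to an 8.9 kcal/mol barrier in electronic energy with zero-point energy above the separated molecules at ωB97M-V/def2-TZVP//B3LYP-D3(BJ)/def2-SVP in the gas phase. Enthalpy comes next, with an 8.2 kcal/mol barrier in enthalpy above the separated molecules at ωB97M-V/def2-TZVP//B3LYP-D3(BJ)/def2-SVP in the gas phase. The harmonic treatment of free energy gives a 20.1 kcal/mol barrier in free energy (harmonic, 1 atm) above the separated molecules at ωB97M-V/def2-TZVP//B3LYP-D3(BJ)/def2-SVP in the gas phase.

The treatment of low modes after Grimme places each vibration's entropy between that of a harmonic oscillator and that of a free rotor, the softer the vibration the closer to the rotor, and it leaves zero-point energy and enthalpy harmonic. That treatment gives us a 20.4 kcal/mol barrier in free energy (low modes after Grimme, 1 atm) above the separated molecules at ωB97M-V/def2-TZVP//B3LYP-D3(BJ)/def2-SVP in the gas phase.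

The standard state is our remaining switch. For the harmonic case we write down an 18.3 kcal/mol barrier in free energy (harmonic, 1 M) above the separated molecules at ωB97M-V/def2-TZVP//B3LYP-D3(BJ)/def2-SVP in the gas phase. With Grimme's low modes we write down an 18.5 kcal/mol barrier in free energy (low modes after Grimme, 1 M) above the separated molecules at ωB97M-V/def2-TZVP//B3LYP-D3(BJ)/def2-SVP in the gas phase.

Now let's move the zero to the complex of the two partners. From there we have an 11.6 kcal/mol barrier in electronic energy above the complex of the two partners at ωB97M-V/def2-TZVP//B3LYP-D3(BJ)/def2-SVP in the gas phase. The free energy on the same zero comes out as a 13.6 kcal/mol barrier in free energy (low modes after Grimme, 1 M) above the complex of the two partners at ωB97M-V/def2-TZVP//B3LYP-D3(BJ)/def2-SVP in the gas phase.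

How far apart do the two zeros lie? Counted from the complex of the two partners the barrier in electronic energy at B3LYP-D3(BJ)/def2-SVP in the gas phase is 6.6 kcal/mol higher than counted from the separated molecules. The depth of the complex is no sharp number here: in a double-zeta basis close partners borrow each other's basis functions, and that lowers both the complex and the transition state by a few kcal/mol against the separated molecules.

Where does the step lead? We get a reaction energy in electronic energy between the minima at the two ends of the path at ωB97M-V/def2-TZVP//B3LYP-D3(BJ)/def2-SVP in the gas phase that comes to -41.9 kcal/mol. We also have a reaction energy in electronic energy between the minima at the two ends of the path at B3LYP-D3(BJ)/def2-SVP in the gas phase that comes to -33.2 kcal/mol. The separated species give a reaction energy in electronic energy between the separate, relaxed molecules of the two sides at ωB97M-V/def2-TZVP//B3LYP-D3(BJ)/def2-SVP in the gas phase that comes to -46.9 kcal/mol. The blind forecast of -46.0 kcal/mol for the reaction energy in electronic energy between the separate, relaxed molecules of the two sides at ωB97M-V/def2-TZVP//B3LYP-D3(BJ)/def2-SVP in the gas phase was 0.9 kcal/mol too high, which counts as a hit.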